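The drawing `N#C[C:2]1=[C:3](C#N)[C@@:10]2(c3ccncc3)[CH:9]=[CH:1][C@@H:6]1[CH2:11][CH2:8]2>>N#C[c:2]1[c:3](C#N)[c:10](-c2ccncc2)[cH:9][cH:1][cH:6]1.[CH2:11]=[CH2:8]` places a pyridine ring, attached through the carbon para to its nitrogen, on C10 and a hydrogen on C6. As drawn, from left to right, this step is a retro-Diels-Alder loss of an alkene from a bicyclooctadiene to an arene. The reactant `N#C[C:2]1=[C:3](C#N)[C@@:10]2(c3ccncc3)[CH:9]=[CH:1][C@@H:6]1[CH2:11][CH2:8]2` has C10 and C6 as its bridgeheads, and three two-carbon bridges link them. One bridge is the alkene C3-C2, with a cyano group on each carbon; C3 is bonded to C10 and C2 to C6. A second bridge is the alkene C1-C9, with a hydrogen on each carbon; C9 is bonded to C10 and C1 to C6. The third bridge consists of the methylene carbons C8 and C11, with C8 bonded to C10 and C11 to C6. Two bonds break: C10-C8 and C6-C11. The two methylene carbons leave as ethene, `[CH2:11]=[CH2:8]`, in which C11-C8 rises to a double bond. The six carbons C2, C3, C10, C9, C1 and C6 make up the benzene ring of `N#C[c:2]1[cH:6][cH:1][cH:9][c:10](-c2ccncc2)[c:3]1C#N`. In that ring C10-C3, C10-C9, C2-C6 and C6-C1 gain double-bond character, and C3-C2 and C1-C9, drawn double in the reactant, become arene ring bonds. A barrier is counted from the reactant at its lowest located minimum; every structure stays as optimised in the gas phase; a solvent model changes the energy alone; every barrier here is an electronic energy at B3LYP-D3(BJ)/def2-SVP. This step's barrier is 28.4 kcal/mol in the gas phase and 27.9 kcal/mol in a conductor-like polarizable continuum model of toluene; the shift with the change of medium is -0.5 kcal/mol. Looking at all 158 counted steps of this class, the barrier shifts by a median of -0.4 kcal/mol, in eight of ten steps by -0.6 kcal/mol to -0.1 kcal/mol; this step, itself counted, lies within that span. Should a further step of the class come up, the barrier in the conductor-like model of toluene is estimated as the one in the gas phase less 0.4 kcal/mol; that estimate has a margin of 0.3 kcal/mol, the span's greatest distance from the median; the margin tells how well the one medium's barrier can stand in for the other's, nothing on the continuum model's accuracy; the margin of this class is larger than half of its median shift (0.3 kcal/mol against 0.4 kcal/mol): in eight of ten counted steps the barrier shifts the same way, by -0.6 kcal/mol at one end and -0.1 kcal/mol at the other. With this step's own numbers the rule reads 28.4 kcal/mol less 0.4 kcal/mol, or 28.0 kcal/mol; in the conductor-like model of toluene the calculation finds 27.9 kcal/mol; the gap, 0.1 kcal/mol, lies inside the margin; with nothing taken off the gap would be 0.5 kcal/mol.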